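Take the reaction as drawn, `C[C@@:7]1(C(F)F)[CH:6]=[CH:4][O:3]1>>C/[C:7](C(F)F)=[CH:6]/[CH:4]=[O:3]`, and you find a methyl group and a difluoromethyl group on C7, and one hydrogen each on C6 and C4. The step drawn here, read from left to right, is a four-electron ring opening of a 2H-oxete. What is the reactant? It is a four-membered ring of O3, C4, C6 and C7, with a double bond between C4 and C6, and C7 is its stereocentre. Which bond breaks? O3-C7 breaks, and the ring opens. What changes in the remaining bonds? C6-C7 rises to a double bond, C4-C6 drops to a single bond, and O3-C4 rises to a double bond. What do you have in the product? You have an open-chain unsaturated aldehyde with C4 as its carbonyl carbon, and the methyl group on C7 is drawn trans to C4.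

Nothing was optimised in a solvent model: the gas-phase geometries are kept, and the energy in such a model is computed on them as they are; every barrier here is an electronic energy at B3LYP-D3(BJ)/def2-SVP; barriers are heights above the reactant at its lowest located minimum. This step has a barrier of 24.8 kcal/mol in the gas phase and one of 23.4 kcal/mol in a conductor-like polarizable continuum model of acetonitrile; that makes a shift of -1.4 kcal/mol. Among the steps counted for the class, 318 in all, this change of medium moves the barrier by -1.7 kcal/mol in the median; -2.4 kcal/mol to -0.8 kcal/mol covers eight of ten steps; this step belongs to those counted and lies within that span. For a further step that belongs to this class, take 1.7 kcal/mol off the value in the gas phase, and the result estimates that step's barrier in the conductor-like model of acetonitrile, in most cases within 0.9 kcal/mol, the farthest that the span runs from its median; what the margin covers is the shift's spread among the counted steps, not a model's error; more than half of the median shift is margin here (0.9 kcal/mol of 1.7 kcal/mol): the direction carries to a further step, the size much less so. For the step at hand, 24.8 kcal/mol less 1.7 kcal/mol gives 23.1 kcal/mol, beside 23.4 kcal/mol computed in the conductor-like model of acetonitrile, a distance of 0.3 kcal/mol, inside the margin; had nothing been taken off, 1.4 kcal/mol would lie between the two.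

How often such an estimate holds was counted on some computed cases of the class; for further cases it may hold less often.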